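What the forecaster could see: the structures, the bonds that change, the level and the medium. What it could not see: any number from the calculation. The step as drawn is `[H]/N=[CH:5]\CC(=O)[CH:7]1[N:9]=[N:6]1>>[H]/N=[C:5]1\CC(=O)[CH:7]=[N:6][NH:9]1`. The reactant carries a three-membered ring of C7, N6 and N9 at one end of a chain, with a double bond between N6 and N9. At the other end of the chain stands C5, which bears H5 and a double bond to a terminal nitrogen. A methylene group and a carbonyl group link C5 to C7. In the product a six-membered ring has closed through C5, the methylene carbon, the carbonyl carbon, C7, N6 and N9. Reading the two drawings side by side: N9-C7 breaks, N9-C5 forms, C5-H5 breaks and N9-H5 forms. H5 moves from C5 to N9 in the same step. N9-N6 drops to a single bond and C7-N6 rises to a double bond.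

The forecaster judged the shift of H5 awkward with N9-C5 still long. It reasoned that such a multi-centre shift should lift the barrier past ordinary pericyclic values, while opening the small ring should keep it from going higher still. The forecaster reasoned that breaking N9-C7 would drive the reaction, so that bond should already be stretched at the transition state. It reasoned that the transfer of H5 would need close approach, so N9-C5 should be short for a forming bond. The forecaster concluded that a breaking bond largely gone and a new ring almost formed would put the transition state late.

Now the energies. Energies are given in electronic energy at ωB97M-V/def2-TZVP//B3LYP-D3(BJ)/def2-SVP in the gas phase, unless something else is named, and a barrier is counted from the minimum at the reactant end of the path. The calculation finds a barrier in electronic energy above the minimum at the reactant end of the path at ωB97M-V/def2-TZVP//B3LYP-D3(BJ)/def2-SVP in the gas phase that comes to 89.5 kcal/mol. The blind forecast of 52.0 kcal/mol for the barrier in electronic energy above the minimum at the reactant end of the path at ωB97M-V/def2-TZVP//B3LYP-D3(BJ)/def2-SVP in the gas phase lies 37.5 kcal/mol under the calculated value. Passage to the product comes with a reaction energy of -38.2 kcal/mol in electronic energy between the minima at the two ends of the path at ωB97M-V/def2-TZVP//B3LYP-D3(BJ)/def2-SVP in the gas phase.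

Next the transition state itself, which has a single imaginary frequency of 1484i cm-1. Of the stretching of the four forming and breaking bonds in the imaginary mode, C5-H5 makes up 58%; of the stretching of the four forming and breaking bonds in the imaginary mode, N9-H5 makes up 40%. Then the two bonds between heavy atoms: of the stretching of the four forming and breaking bonds in the imaginary mode, N9-C5 makes up 1%, and of the stretching of the four forming and breaking bonds in the imaginary mode, N9-C7 makes up 1%.

On to the geometry. The new ring bond ends up as N9-C5 at 1.40 Å at the product end of the path, and the optimised structure of the transition state has N9-C5 at 2.08 Å at the transition state. The forecast of 2.00 Å for N9-C5 is 0.08 Å shorter than the calculated value and counts as a hit. The opening ring bond starts as N9-C7 at 1.49 Å at the reactant end of the path, and the transition state has N9-C7 at 1.99 Å at the transition state. The forecast of 2.05 Å for N9-C7 is 0.06 Å longer than the calculated value and counts as a hit. The migrating hydrogen starts with C5-H5 at 1.11 Å at the reactant end of the path. The transition state holds it with C5-H5 at 1.36 Å at the transition state and N9-H5 at 1.26 Å, and the path finishes with N9-H5 at 1.02 Å at the product end of the path.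

A word on terms: by bond order is meant the Wiberg bond order in the IAO basis, by charge the IAO charge, at B3LYP-D3(BJ)/def2-SVP. For the atom that takes on the hydrogen, the reactant end has N9 with a charge of -0.04 e at the reactant end of the path, and the transition state has N9 with a charge of -0.26 e at the transition state. For the atom that gives it up, the reactant end has C5 with a charge of 0.04 e at the reactant end of the path, and the transition state has C5 with a charge of 0.21 e at the transition state.

The two ring bonds that change order show N9-N6 with a bond order of 1.46 and C7-N6 with a bond order of 1.40. Turning to the bonds that form and break, the bond order of N9-C5 at the transition state, 0.28, is smaller than that of N9-H5, 0.49. On the other pair, the bond order of N9-C7 at the transition state, 0.27, is smaller than that of C5-H5, 0.41. As progress, N9-C7 has made 80% of its change in bond order at the transition state, and N9-C5 has made 26% of its change in bond order. For H5, N9-H5 has made 56% of its change in bond order, and C5-H5 has made 56% of its change in bond order. At the transition state, N9-H5 and C5-H5 are about equally far along. Along the path N9-C5 lags behind N9-C7. The path has a single stage.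

Where on the path does the transition state sit? On average the four forming and breaking bonds stand at 55% of their change in bond order at the transition state. The blind forecast that the transition state would be late does not hold: this is a central transition state.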